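Which bonds change in the step `C[C:6]1=[N+:2]([O-:1])CCC1.FC(F)(F)[N:5]=[CH2:3]>>C[C@@:6]12CCC[N:2]1[O:1][N:5](C(F)(F)F)[CH2:3]2`, and what barrier does the calculation give for it? The nitrone is a five-membered ring. Its carbon C6 carries a methyl group and a ring methylene and is double-bonded to N2, and N2 bears the formal positive charge, a ring methylene and O1, which bears the formal negative charge. In the imine, C3 is a methylene end with two hydrogens, and N5 carries the trifluoromethyl group. As drawn, from left to right, this step is a 1,3-dipolar cycloaddition of a nitrone to an imine. This way round is one of two ways in which these two partners could add; calculation alone does not settle which way such partners take in an experiment. Two bonds form: C6-C3 joins the carbon ends of the partners, and O1-N5 joins the nitrone oxygen to the imine nitrogen. C6-N2 drops to a single bond. C3-N5 drops to a single bond. The product is neutral at every atom and consists of two five-membered rings. The new ring runs through C6, C3, N5, O1 and N2 and shares the C6-N2 bond with the old ring. C6 is now a quaternary stereocentre, and O1 links two nitrogens. Barriers from the separated molecules, in electronic energy, in the gas phase, on geometries optimised at B3LYP-D3(BJ)/def2-SVP. This step's barrier is 10.7 kcal/mol at B3LYP-D3(BJ)/def2-SVP and 17.7 kcal/mol at B3LYP-D3(BJ)/def2-TZVP: it moves by +7.0 kcal/mol. Computed alike, 65 steps of its class show a median move of +5.2 kcal/mol; eight of ten are found in the span from +4.1 kcal/mol to +6.7 kcal/mol: this step lies over the upper end of that span. Take what B3LYP-D3(BJ)/def2-SVP gives for the barrier of a next step computed alike, add the class's median, and the result estimates the B3LYP-D3(BJ)/def2-TZVP barrier within an allowance of 1.5 kcal/mol: eight of ten or more of the counted steps lay inside. With nothing added this step's barriers at B3LYP-D3(BJ)/def2-SVP and at B3LYP-D3(BJ)/def2-TZVP lie 7.0 kcal/mol apart; with the median added the sum reads 15.9 kcal/mol and misses by 1.8 kcal/mol: outside the allowance. This step is not among the 65 steps counted.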